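Seeing the two structures, the forecaster thought at once of their cyano groups. Which structures, exactly? The step as drawn is `N#C[C:6]1=[CH:2]C[CH:5]=[CH:4]1.C[C:7]#[C:8]C#N>>C[C:7]1=[C:8](C#N)[C@H:2]2C[C@@H:5]1[CH:4]=[C:6]2C#N`.

As drawn, from left to right, this step is a Diels-Alder reaction with an alkyne as the dienophile.

Partner A is `N#C[C:6]1=[CH:2]C[CH:5]=[CH:4]1`, which bears C2, C4, C5 and C6, and partner B is `C[C:7]#[C:8]C#N`, which bears C7 and C8. The ring of partner A holds five carbon atoms. C2 and C5 are the ends of its diene, a methylene group links those two ends, and C6 carries a cyano group between C2 and C4. In partner B, C7 carries a methyl group and C8 a cyano group. The bonds C2-C8 and C5-C7 must form.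

What has to be known before anything can be said about those two bonds? Their relative lengths depend on how the groups act on each end. The forecaster reasoned that the cyano group on C8 would make the remote carbon C7 the electrophilic site. It reasoned that the cyano group on C6 would drain density from the neighbouring end C2 and leave C5 the better nucleophile. Both effects should make C5-C7 the short bond and leave C2-C8 long, though the methyl group on C7 should keep C5-C7 from becoming very short. The forecaster inferred a separate length for each bond from this.

And the height of the climb? The forecaster judged the alkyne moderately activated by its one cyano group. It thought the cyano group on C6 would blunt the match between the partners, and the methyl group should add some resistance. It expected the preorganized ring of partner A to hold the cost down. The forecaster inferred a figure for the barrier from these points. The forecaster concluded that a strongly exothermic step with long forming bonds should have an early transition state.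

Now the calculation. What sort of point has it located? The structure has a single imaginary frequency of 431i cm-1. Where do the two new bonds stand there? The optimised geometry has C5-C7 at 2.20 Å at the transition state. The forecast of 2.15 Å for C5-C7 proved 0.05 Å too short, which counts as a hit. Next comes C2-C8 at 2.30 Å. The forecast of 2.42 Å for C2-C8 proved 0.12 Å too long, which counts as a hit. The finished product supplies the yardstick, with C5-C7 at 1.54 Å at the product end of the path and C2-C8 at 1.55 Å.

Lengths alone leave open how much bonding exists at that point, and a defined measure is needed. Charges are IAO charges and bond orders are Wiberg bond orders in the IAO basis, at B3LYP-D3(BJ)/def2-SVP. The computed structure carries a bond order of 0.34 for C5-C7 at the transition state and a bond order of 0.28 for C2-C8. On average the two forming bonds stand at 32% of their change in bond order. The blind forecast that the transition state would be early holds: the saddle point is early.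

Which orbital pair lies closer across the two partners? The gap from the HOMO of partner A to the LUMO of partner B at B3LYP-D3(BJ)/def2-SVP, 5.6 eV, is smaller than the gap from the HOMO of partner B to the LUMO of partner A at B3LYP-D3(BJ)/def2-SVP, 6.2 eV. Does charge pass between them? At the saddle point, partner A has given up 0.11 e of charge at the transition state, and partner B has taken up 0.11 e of charge at the transition state.

Energies come next, and they need a ground rule: what follows is enthalpy at ωB97M-V/def2-TZVP on geometries from B3LYP-D3(BJ)/def2-SVP in the gas phase, with each barrier counted from the separated molecules, wherever nothing else is named. Across the whole step the calculation finds a reaction energy that comes to -33.7 kcal/mol between the separate, relaxed molecules of the two sides, in enthalpy at ωB97M-V/def2-TZVP//B3LYP-D3(BJ)/def2-SVP in the gas phase. What does it cost to bring the partners into their shapes at the saddle point, and what comes back from their contact? The 14.7 kcal/mol of electronic energy to distort partner A, the 14.3 kcal/mol of electronic energy to distort partner B and the electronic interaction energy of -13.6 kcal/mol between them add up to the barrier of 15.4 kcal/mol in electronic energy above the separated molecules at B3LYP-D3(BJ)/def2-SVP in the gas phase.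

How high, then, is the climb, and how much does it depend on the method? Level after level on the same structures (the saddle point and the minima on both sides, from B3LYP-D3(BJ)/def2-SVP), the barrier in enthalpy above the separated molecules in the gas phase reads 16.3 kcal/mol at B3LYP-D3(BJ)/def2-SVP, 19.0 kcal/mol at B3LYP-D3(BJ)/def2-TZVP, 21.5 kcal/mol at M06-2X/def2-TZVP, 20.3 kcal/mol at ωB97X-D/def2-SVP and 20.9 kcal/mol at ωB97M-V/def2-TZVP. The blind forecast of 22.0 kcal/mol for the barrier in enthalpy above the separated molecules at ωB97M-V/def2-TZVP//B3LYP-D3(BJ)/def2-SVP in the gas phase proved 1.1 kcal/mol too high, which counts as a hit.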